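In `Cl[C:6][CH2:1]Cc1ccccc1` the carbene carbon C6 carries a chlorine atom and, as drawn, no hydrogen of its own. Its one other bond goes to C1, the neighbouring carbon. C1 holds two hydrogens, one of them named H1, and a benzyl group: a methylene linker ending in a phenyl ring. The reaction as drawn moves one hydrogen between these two carbons: `Cl[C:6][CH2:1]Cc1ccccc1>>Cl/[CH:6]=[CH:1]\Cc1ccccc1`. H1-C6 forms, H1-C1 breaks, and C1-C6 rises to a double bond. Chlorine stays on C6 throughout, and C1 keeps its benzyl group and its other hydrogen. Neither the phenyl ring nor the linker appears among the bonds that change.

The fork lies in the arrangement around the new double bond. The bond changes are identical on both paths, and the paths go by the names of their products. The Z-alkene path ends in `Cl/C=C\Cc1ccccc1`, with chlorine and the benzyl group on the same side of the double bond. The E-alkene path ends in `Cl/C=C/Cc1ccccc1`, with these two groups on opposite sides. The drawings end there, and several questions remain open. How far has the shift come at each transition state? How high is each barrier? Do the two products differ in reaction energy? Which atom, if any, separates the two saddle points?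

The first question needs a convention for progress and charge. The bond orders are of Wiberg's kind, in the IAO basis and the charges are IAO charges, at B3LYP-D3(BJ)/def2-SVP. For the position of the two saddle points along their paths, the calculation finds that the transition state is central in both paths. Placed side by side at that point, the two paths are about the same in the share of its change in bond order that H1-C6 has made, the share of its change in bond order that H1-C1 has made, the charge on H1 and the charge on C6, all at the transition state.

Both paths begin at the one carbene, and the question of height comes next. Unless something else is named, an energy here is an electronic energy at ωB97M-V/def2-TZVP on geometries from B3LYP-D3(BJ)/def2-SVP in the gas phase, and a barrier is counted from the reactant at its lowest located minimum. As for the two saddle points of this shift, the barrier in electronic energy above the reactant at its lowest located minimum at ωB97M-V/def2-TZVP//B3LYP-D3(BJ)/def2-SVP in the gas phase on the Z-alkene path, 8.6 kcal/mol, and that on the E-alkene path, 8.9 kcal/mol, are about the same. Expressed as a single gap, the barrier in electronic energy above the reactant at its lowest located minimum at ωB97M-V/def2-TZVP//B3LYP-D3(BJ)/def2-SVP in the gas phase of the E-alkene path and that of the Z-alkene path lie 0.3 kcal/mol apart, which counts as about the same. Between the two alkenes, the Z-alkene path and the E-alkene path lie too close to name a winner.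

The far end of the step poses the same question for the two products: the reaction energy in electronic energy between the separate, relaxed molecules of the two sides at ωB97M-V/def2-TZVP//B3LYP-D3(BJ)/def2-SVP in the gas phase on the Z-alkene path, -58.8 kcal/mol, and that on the E-alkene path, -58.5 kcal/mol, are about the same.

Which atom carries a charge that separates the two transition states? At C1, the atom that H1 leaves, the charge on C1 at the E-alkene transition state, -0.10 e, is more positive than that at the Z-alkene transition state, -0.13 e.

One comparison remains, for the reader to set beside the gap already given: the barrier in electronic energy above the reactant at its lowest located minimum at B3LYP-D3(BJ)/def2-SVP in the gas phase on the E-alkene path, 10.4 kcal/mol, is higher than that on the Z-alkene path, 8.6 kcal/mol.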